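How high is the barrier when a tertiary amide turns about its own axis? We put up two drawings and read them before we touch any number. First comes case A, `[N:1]1([C:3]([C@@H:2]2Cc3c(N2)cccc3)=[O:5])[CH2:6][C@@H](N(Cc2cc(ccc2)C(F)(F)F)C([CH2:4]1)=O)CCc1ccccc1`, and beside it stands case B, `CCNC(=O)c1ccc(Nc2nc(N3[C@H]4C[C@@H:11](C3)[N:8]([C:9]([CH2:10]C#N)=[O:7])[CH2:12]4)ccn2)cc1`. The neural network potential OrbMol v2 yielded both energies and geometries. Let us look at the moving part in each drawing: a carbonyl carbon carries its oxygen, a carbon group and a nitrogen, and that nitrogen carries two ring carbons. Each shows a rotation about the carbon-nitrogen bond of a tertiary amide. Each nitrogen sits inside a ring, and the carbonyl hangs outside that ring.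

Now we walk round each axis. In the first drawing N1 belongs to a six-membered ring, and C4 and C6 are both methylene carbons; C4 leads to the ring carbonyl, and C6 leads to a methine carbon with a phenylethyl chain. C2 is a ring methine bonded to a ring nitrogen, in a five-membered ring fused to a benzene ring. In the second drawing N8 belongs to a bridged bicycle, where C11 is a bridgehead methine and C12 is a methylene. C10 is an open methylene that ends in a cyano group. The molecules differ in more than the groups beside the axis. Further out, the first drawing has a benzyl group with a trifluoromethyl group on the lactam nitrogen, and the second has a pyrimidine linked through an amine nitrogen to a benzene ring with an ethyl amide.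

Gas-phase electronic energy is meant, counted from the first minimum. The board now reads a climb of 12.1 kcal/mol to the saddle point for case A, and beside it a barrier of 18.0 kcal/mol for case B. One starting conformer of each molecule was followed.

We take the first drawing and ask where its path ends. The second minimum of case A sits 2.1 kcal/mol above the first, leaving a return barrier of case A of 10.0 kcal/mol. Which carbon faces the oxygen? C4 and C6 of case A trade places: C4 is on the side of O5 at the start, C6 at the end. At the saddle point C4 and C6 of case A straddle the carbonyl plane and lean toward O5. We follow the torsions with a finger on the board. At the saddle point the torsion O5-C3-N1-C4 of case A comes to 60°; it is about 0° at the start and about -170° at the end. The torsion O5-C3-N1-C6 of case A moves from about -170° through -63° at the saddle to about -10°. Does the axis stretch at the top? C3-N1 of case A moves from 1.37 Å through 1.44 Å at the saddle to 1.36 Å. At the start the angle sum at N1 of case A is 359°, at the transition state about 335°, at the end 358°. What of the other bonds at the carbonyl carbon? C3-C2 of case A goes from 1.54 Å at the start to 1.52 Å at the saddle point and to 1.54 Å at the end. At the transition state C3-O5 of case A comes to 1.20 Å; it is 1.22 Å at the start and 1.23 Å at the end. The group joined through C3-C2 of case A turns as well.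

We pause over the source of these figures. OrbMol v2 stands in for ωB97M-V in def2-TZVPD. Then we run the same reading on the second drawing, beginning with its two ends. The end minus the start of case B comes to 0.1 kcal/mol, and the two count as level. C11 and C12 of case B trade places: C11 is on the side of O7 at the start, C12 at the end. At the saddle point both groups on N8 of case B lean toward O7, one on each face of the carbonyl plane. Our finger goes back to the torsions. The torsion O7-C9-N8-C12 of case B reads 65° at the saddle, against about -165° at the start and about 5° at the end. The torsion O7-C9-N8-C11 of case B reads -55° in the transition structure, against about -15° at the start and about 180° at the end. How far does this axis stretch? C9-N8 of case B goes from 1.35 Å at the start to 1.43 Å in the transition structure and to 1.35 Å at the end. The angle sum at N8 of case B goes from 354° at the start to about 330° in the transition state and to 360° at the end. We finish at the carbonyl carbon. C9-C10 of case B goes from 1.53 Å at the start to 1.52 Å at the saddle point and to 1.54 Å at the end. C9-O7 of case B is 1.22 Å at the start, 1.20 Å in the transition structure and 1.22 Å at the end. The group joined through C9-C10 of case B turns as well.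

We set the two climbs side by side. Case A passes over a barrier 5.9 kcal/mol lower than that of case B. One note goes in the margin before we wipe the board. A single transition state was located in each molecule, and more may exist.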